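Notes to self on the trifluoromethyl diene plus nitroethene. Start with what the drawings show. The diene `FC(F)(F)[C:4]([CH:3]=[CH2:2])=[CH2:6]` carries the trifluoromethyl group on C4, an inner carbon, and its two ends, C2 and C6, are both methylene carbons. C6 is bonded directly to C4; C2 is bonded to C3, which bears only hydrogen. The partner `O=[N+]([O-])[CH:9]=[CH2:5]` has the nitro group on C9, and C5 is a bare methylene end.

The fork is a matter of which end meets which. On the two para paths C2-C9 and C6-C5 are the new bonds, and the ring product is `O=[N+]([O-])[C@@H:9]1[CH2:2][CH:3]=[C:4](C(F)(F)F)[CH2:6][CH2:5]1`. On the two meta paths C2-C5 and C6-C9 are the new bonds, giving `O=[N+]([O-])[C@@H:9]1[CH2:5][CH2:2][CH:3]=[C:4](C(F)(F)F)[CH2:6]1` or its mirror form `O=[N+]([O-])[C@H:9]1[CH2:5][CH2:2][CH:3]=[C:4](C(F)(F)F)[CH2:6]1`; the hand drawn is arbitrary, as each path gives both enantiomers. Each pairing comes in an endo and an exo version, which makes four paths. In all four, C3-C4 rises to a double bond, while C2-C3, C4-C6 and C5-C9 drop to single bonds, and the reacting atoms form a ring of six atoms at the transition state. Open questions: how evenly do the two new bonds close on each path? How high is each barrier? Does one path stand out?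

Geometry comes before energies. For reading bond progress and charges, the bond orders are of Wiberg's kind, in the IAO basis and the charges are IAO charges, at B3LYP-D3(BJ)/def2-SVP. On the endo para path, C2-C9 at the transition state of the endo para path, 2.45 Å, is longer than C6-C5, 2.14 Å, and at the transition state of the endo para path, C2-C9 is less advanced than C6-C5. Turning to exo meta, C6-C9 at the transition state of the exo meta path, 2.39 Å, is longer than C2-C5, 2.16 Å. For endo meta, C2-C5 at the transition state of the endo meta path, 2.18 Å, is shorter than C6-C9, 2.40 Å. For exo para, C2-C9 at the transition state of the exo para path, 2.46 Å, is longer than C6-C5, 2.12 Å, and at the transition state of the exo para path, C2-C9 is less advanced than C6-C5. Where along the reaction coordinate do these saddle points sit? By the calculation, the transition state is early in all four paths.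

What about the charge on the nitro-bearing carbon against its methylene neighbour? The exo meta saddle point has C9 with a charge of -0.12 e at the transition state of the exo meta path and C5 with a charge of -0.25 e. The exo para one has C9 with a charge of -0.11 e at the transition state of the exo para path and C5 with a charge of -0.25 e.

Now the energies. Convention for these notes: what follows is electronic energy at ωB97M-V/def2-TZVP on geometries from B3LYP-D3(BJ)/def2-SVP in the gas phase wherever nothing else is named, with each barrier counted from the separated molecules. The four barriers come out as follows, in rising order of the barrier in electronic energy above the separated molecules at ωB97M-V/def2-TZVP//B3LYP-D3(BJ)/def2-SVP in the gas phase: the exo meta path, 14.4 kcal/mol, and the exo para path, 14.6 kcal/mol, and the endo para path, 14.7 kcal/mol, and the endo meta path, 14.9 kcal/mol, about the same. The spread is a range of 0.5 kcal/mol between the lowest and the highest value of the barrier in electronic energy above the separated molecules at ωB97M-V/def2-TZVP//B3LYP-D3(BJ)/def2-SVP in the gas phase in the series. How do the product sides compare? Computed, in rising order of the reaction energy in electronic energy between the separate, relaxed molecules of the two sides at ωB97M-V/def2-TZVP//B3LYP-D3(BJ)/def2-SVP in the gas phase: the exo meta path, -53.4 kcal/mol, and the exo para path, -53.4 kcal/mol, and the endo meta path, -53.3 kcal/mol, and the endo para path, -53.3 kcal/mol, about the same. The small gap between the mirror-image meta products can only come from the conformers computed.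

Pairwise gaps, to keep for later. Between the two exo paths, the barrier in electronic energy above the separated molecules at ωB97M-V/def2-TZVP//B3LYP-D3(BJ)/def2-SVP in the gas phase of the exo para path and that of the exo meta path lie 0.2 kcal/mol apart, which counts as about the same. Between the two meta paths, the barrier in electronic energy above the separated molecules at ωB97M-V/def2-TZVP//B3LYP-D3(BJ)/def2-SVP in the gas phase of the exo meta path and that of the endo meta path lie 0.5 kcal/mol apart, which counts as about the same. As for the verdict, the exo meta path and the exo para path lie too close to name a winner.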